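Which groups sit on the reacting atoms, and which sit next to them? Read them off the reaction as drawn: `C[C@H:1]1[C:4](c2cccc(C#N)c2)=[CH:8][CH2:2][S:3]1(=O)=O>>C/[CH:1]=[C:4](/c1cccc(C#N)c1)[CH:8]=[CH2:2].O=[S:3]=O`. Start with the sulfur. S3 carries two oxygens, each on a double bond, and its two remaining bonds run to carbon, one to C1 and one to C2. Now look at those two carbons. Are they alike? They are different. C1 bears a methyl group and one hydrogen, and it is a stereocentre, drawn with a set configuration. C2 bears two hydrogens and nothing else. And what stands next to them? Beside C1 lies C4, which carries the aryl group: a phenyl ring with a cyano group in the meta position. Beside C2 lies C8, which carries one hydrogen. C4 and C8 are the two carbons of the ring's double bond, so the aryl group sits directly on that double bond, at the end joined to C1.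

The step drawn here, read from left to right, is a cheletropic loss of sulfur dioxide from a 3-sulfolene to a diene.

Walk round the ring and you have the whole frame: S3, C1, C4, C8, C2 and back to S3, five atoms in all. What has to change? Two bonds break, C1-S3 and C2-S3, and S3 leaves the carbon frame with its two oxygens as `O=[S:3]=O`. C1, C4, C8 and C2 stay joined as a chain. C1-C4 rises to a double bond. C8-C2 rises to a double bond as well. C4-C8 drops to a single bond. What you hold on the right-hand side is the diene `[CH2:2]=[CH:8]/[C:4](=[CH:1]\C)c1cccc(C#N)c1`. Does any new bond form between atoms that were apart? None does: the three carbon-carbon changes all lie on bonds that the ring already has. The stereocentre at C1 is gone in the diene, where C1 is a doubly bonded carbon with one hydrogen. On the right-hand side the two oxygens still sit on S3, the methyl group still sits on C1, the aryl group with its cyano group still sits on C4, and C2, now a methylene end, still holds its two hydrogens.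

Energies are electronic, at B3LYP-D3(BJ)/def2-SVP in the gas phase, counted from the minimum at the reactant end of the path; how far a bond has come means the share made of its change in Wiberg bond order between the path's two ends. This step's barrier is 23.1 kcal/mol and its reaction energy +2.5 kcal/mol. The saddle point in numbers: C1-S3 2.24 Å (bond order 0.39) and C2-S3 2.43 Å (bond order 0.29). On the mean the two breaking bonds have come 56% of their way at the saddle point; the 408 steps of its class computed alike show a median of 54%, eight of ten between 50% and 58%: this step lies inside that span. Cut in two at their median reaction energy, +1.1 kcal/mol, these steps stand so: the half with the lower reaction energies has its saddle points at a median of 54%, the other half at 55%: within a point of each other: in this class the two halves do not part; this step is of the half with the higher reaction energies. Three classes computed alike, in the order of their median reaction energies, each with that median and with the median of how far the bonds have come at its saddle points: a 1,3-dipolar cycloaddition of an azomethine ylide to an alkene, 258 steps: -43.0 kcal/mol, 27%; a [2+2] cycloaddition of two ketenes to a 4-alkylidene beta-lactone (the diketene type), 251 steps: -30.8 kcal/mol, 33%; this step's class, 408 steps: +1.1 kcal/mol, 54%. In this step's class the bonds have come within 4 points of the class's median in eight of ten or more of the steps: so much to allow for on a next step of the class. On the same geometries the more reliable ωB97M-V/def2-TZVP gives this step a barrier of 36.9 kcal/mol and a reaction energy of +14.4 kcal/mol. At ωB97M-V/def2-TZVP the median reaction energy for this step's class would be about +14 kcal/mol in place of +1.1 kcal/mol. At ωB97M-V/def2-TZVP the median reaction energy for the 1,3-dipolar cycloaddition of an azomethine ylide to an alkene would be about -52 kcal/mol in place of -43.0 kcal/mol.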